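I start from the drawing: `O=C[C:2]1=[C:9](c2ccccc2)[CH2:5][S:7](=O)(=O)[CH2:6]1>>O=C[C:2]([C:9](c1ccccc1)=[CH2:5])=[CH2:6].O=[S:7]=O`. The forecaster thought first of the two groups on the ring, and it reasoned that both would conjugate with the diene as it develops. The step drawn here, read from left to right, is a cheletropic loss of sulfur dioxide from a 3-sulfolene to a diene.

I read the drawing for myself and commit to each item. The ring has five members. They are C2, C9, C5, S7 and C6. C2 and C9 carry the ring double bond. C2 holds the formyl group and C9 holds the phenyl group. Two bonds break, C5-S7 and C6-S7. C5-C9 rises to a double bond, C2-C6 rises to a double bond, and C9-C2 drops to a single bond. Sulfur dioxide leaves and the diene stays.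

Now I follow the forecast through. That conjugation should lower the transition state relative to the bare ring. The barrier should then sit below that of the bare ring. Next come the two ends of the ring. The forecaster argued that these ends would respond differently. The phenyl group on C9 should stabilize the allylic system developing on the C5 side. The formyl group on C2 should do that less strongly on the C6 side. The forecaster concluded that C5-S7 would be the longer bond at the transition state and that C6-S7 would be the shorter one. What about the overall look of that point? The forecaster judged that the ring would have lost much of its bonding to sulfur by then. It reasoned that the diene would still be short of planar. The forecaster concluded that the transition state would be central.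

That is the whole forecast, and I turn to the calculation. The saddle point has a single imaginary frequency of 306i cm-1. The path has a single stage.

I take the lengths one bond at a time. The optimised ring has C5-S7 at 1.84 Å at the reactant end of the path, and the saddle point has C5-S7 at 2.26 Å at the transition state. The forecast of 2.45 Å for C5-S7 was 0.19 Å too long. The other bond is my next stop. Here the ring has C6-S7 at 1.83 Å at the reactant end of the path, and the saddle point has C6-S7 at 2.43 Å at the transition state. The forecast of 2.30 Å for C6-S7 was 0.13 Å too short, which counts as a hit. But the forecast that C5-S7 would be the longer bond at the transition state does not hold: C6-S7 is the longer one.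

How does the motion divide between the two bonds? C5-S7 makes up 56% of the stretching of the two breaking bonds in the imaginary mode, and C6-S7 makes up 44% of the stretching of the two breaking bonds in the imaginary mode.

Lengths alone leave me wanting the electrons. Bond orders are Wiberg bond orders in the IAO basis and charges are IAO charges, at B3LYP-D3(BJ)/def2-SVP. The saddle point carries C5-S7 with a bond order of 0.36 at the transition state and C6-S7 with a bond order of 0.29. Its carbon frame carries C5-C9 with a bond order of 1.37, C2-C6 with a bond order of 1.40 and C9-C2 with a bond order of 1.35.

Now the charges, atom by atom. Sulfur comes as S7 with a charge of 1.92 e at the reactant end of the path and then S7 with a charge of 1.51 e at the transition state. One ring carbon comes as C5 with a charge of -0.45 e at the reactant end of the path and then C5 with a charge of -0.34 e at the transition state. Its partner comes as C6 with a charge of -0.44 e at the reactant end of the path and then C6 with a charge of -0.27 e at the transition state.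

How far have the bonds come? C5-S7 has covered 55% of the way to its product bond order, and C6-S7 has covered 61% of the way to its product bond order. The two breaking bonds have made 58% of their change in bond order on average. The blind forecast that the transition state would be central holds: the transition state is central.

Only the energies remain, and I fix their terms now. Energies are given in electronic energy at ωB97M-V/def2-TZVP//B3LYP-D3(BJ)/def2-SVP in the gas phase, unless something else is named, and a barrier is counted from the reactant at its lowest located minimum. For the whole step, the calculation has a 19.8 kcal/mol reaction energy in electronic energy between the separate, relaxed molecules of the two sides at ωB97M-V/def2-TZVP//B3LYP-D3(BJ)/def2-SVP in the gas phase.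

Does a surrounding medium matter? Going from the gas phase to the SMD (solvation model based on density) continuum model of acetonitrile at B3LYP-D3(BJ)/def2-SVP, in electronic energy, raises the barrier, counted from the reactant at its lowest located minimum, by 3.1 kcal/mol. With the other medium, going from the gas phase to the SMD (solvation model based on density) continuum model of toluene at B3LYP-D3(BJ)/def2-SVP, in electronic energy, raises the barrier, counted from the reactant at its lowest located minimum, by 1.9 kcal/mol.

The climb itself is what I came for. With the saddle point and the minima on both sides kept as optimised at B3LYP-D3(BJ)/def2-SVP, the barrier in electronic energy above the reactant at its lowest located minimum in the gas phase comes to 21.3 kcal/mol at B3LYP-D3(BJ)/def2-SVP, 31.6 kcal/mol at M06-2X/6-31G(d), 30.1 kcal/mol at ωB97X-D/def2-SVP, 36.5 kcal/mol at ωB97X-D/def2-TZVP and 35.4 kcal/mol at ωB97M-V/def2-TZVP. The blind forecast of 33.0 kcal/mol for the barrier in electronic energy above the reactant at its lowest located minimum at ωB97M-V/def2-TZVP//B3LYP-D3(BJ)/def2-SVP in the gas phase was 2.4 kcal/mol too low.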